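A: Take the groups on the reacting atoms in `CON(C)C(=O)/C=C/C[C@H]1C(=O)N2[C@@H](C(=O)[O-])C(C)(C)[S@+:5]([O-:7])[C@H]12.[CH3:8][Br:1]>>CON(C)C(=O)/C=C/C[C@H]1C(=O)N2[C@@H](C(=O)[O-])C(C)(C)[S@+:5]([O:7][CH3:8])[C@H]12.[Br-:1]`. O7 bears a formal negative charge and is bonded to S5, which bears a formal positive charge. S5 is bonded to a ring carbon carrying two methyl groups and to a ring carbon bonded to nitrogen. C8 is a methyl carbon bonded to Br1.

B: And the ring around the sulfur?

A: It has five members as drawn, and it shares a bond with a four-membered ring that holds a carbonyl group. A carboxylate sits on the five-membered ring, on both sides of the reaction.

B: So O7-C8 forms and C8-Br1 breaks. In the product O7 bears the methyl group, S5 keeps its formal positive charge, and Br1 is bromide.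

A: In kind, the step is a substitution of halide by an anion.

B: Three questions, then. How large is the barrier? What happens to that number when the kind of energy changes? From where is it counted?

A: Energies are gas-phase electronic energy, measured from the isolated molecules, where nothing else is named. The origin of geometries and energies is OrbMol v2, which is a neural network potential. For this step the computation finds a barrier that comes to 15.6 kcal/mol in electronic energy above the isolated molecules. A single initial conformer stands behind the barrier.

B: Now the next kind of energy. How are the low modes handled?

A: Each vibration receives an entropy between that of a harmonic oscillator and that of a free rotor, closer to the rotor the softer the vibration, while zero-point energy and enthalpy stay harmonic. With that treatment the same saddle point has a barrier that comes to 27.9 kcal/mol in free energy (298 K and 1 atm, low modes after Grimme) above the isolated molecules. In free energy, the barrier from the separate molecules stands 12.3 kcal/mol higher than in electronic energy.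

B: There are two partners here, methyl bromide's carbon and the substrate's oxygen. Can the count begin anywhere other than with the two apart?

A: Yes, with the two partners held together. The same saddle point then carries a barrier that comes to 24.0 kcal/mol in electronic energy above the complex of both partners. Counting from the complex of the two partners instead of the separated molecules puts 8.4 kcal/mol on the electronic barrier.

B: And in free energy?

A: There this step has a barrier that comes to 25.0 kcal/mol in free energy above the complex of both partners. The potential stands in for ωB97M-V with def2-TZVPD.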